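Start with the groups on the reacting atoms. The ring of `C1CC[S:9]C1` has five atoms, four carbons and one sulfur. S9 is that sulfur, with a methylene carbon on each side. In `COC[CH2:8][Br:3]`, C8 is a methylene carbon that bears Br3, and its other neighbour is a second methylene carbon carrying the methoxy group. The whole step as drawn: `C1CC[S:9]C1.COC[CH2:8][Br:3]>>COC[CH2:8][S+:9]1CCCC1.[Br-:3]`. The step drawn here, read from left to right, is a bimolecular alkylation of a sulfide by an alkyl halide to a sulfonium salt. The new bond is S9-C8, and C8-Br3 breaks. Neutral molecules stand on the left; on the right S9 has a formal positive charge, and Br3 is a bromide anion.

What one would expect from the structures alone comes next. S9 should be a good nucleophile, soft and polarizable, with its lone pairs open to attack. The forecaster pictured the ring tying back its two alkyl arms. C8 should be an easy target, a primary carbon with open access. The forecaster judged bromide a good leaving group. The forecaster expected only a small effect from the methoxy group one carbon away. It reasoned that the polar medium would stabilise the charge-separated transition state. The forecaster expected a barrier typical of a good neutral sulfur nucleophile on a primary bromide. The forecaster reasoned that sulfonium salts would readily lose an alkyl group. It expected a reaction energy only mildly downhill.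

So how high is the climb? Ground rules for every number below: barriers are counted from the separated molecules; unless something else is named they are given in electronic energy, in a conductor-like polarizable continuum model of acetonitrile, at ωB97M-V/def2-TZVP//B3LYP-D3(BJ)/ma-def2-SVP (with p functions on hydrogen); the geometries were optimised in that medium too. The calculation finds a barrier of 18.3 kcal/mol in electronic energy above the separated molecules at ωB97M-V/def2-TZVP//B3LYP-D3(BJ)/ma-def2-SVP (with p functions on hydrogen) in a conductor-like polarizable continuum model of acetonitrile. On the height of this saddle point, the blind forecast of 21.0 kcal/mol for the barrier in electronic energy above the separated molecules at ωB97M-V/def2-TZVP//B3LYP-D3(BJ)/ma-def2-SVP (with p functions on hydrogen) in a conductor-like polarizable continuum model of acetonitrile was 2.7 kcal/mol too high.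

Which number should I quote, though? Walk through the kinds of energy, one at a time. Zero-point energy is the energy of vibration that a molecule keeps even in its lowest state. Putting it in gives a barrier of 18.5 kcal/mol in electronic energy with zero-point energy above the separated molecules at ωB97M-V/def2-TZVP//B3LYP-D3(BJ)/ma-def2-SVP (with p functions on hydrogen) in a conductor-like polarizable continuum model of acetonitrile. Enthalpy comes next, with a barrier of 18.8 kcal/mol in enthalpy above the separated molecules at ωB97M-V/def2-TZVP//B3LYP-D3(BJ)/ma-def2-SVP (with p functions on hydrogen) in a conductor-like polarizable continuum model of acetonitrile. The step to free energy, with the harmonic treatment, yields a barrier of 29.3 kcal/mol in free energy (harmonic, 1 atm) above the separated molecules at ωB97M-V/def2-TZVP//B3LYP-D3(BJ)/ma-def2-SVP (with p functions on hydrogen) in a conductor-like polarizable continuum model of acetonitrile. The low modes after Grimme give a barrier of 30.7 kcal/mol in free energy (low modes after Grimme, 1 atm) above the separated molecules at ωB97M-V/def2-TZVP//B3LYP-D3(BJ)/ma-def2-SVP (with p functions on hydrogen) in a conductor-like polarizable continuum model of acetonitrile. Changing the standard state, the harmonic count stands at a barrier of 27.4 kcal/mol in free energy (harmonic, 1 M) above the separated molecules at ωB97M-V/def2-TZVP//B3LYP-D3(BJ)/ma-def2-SVP (with p functions on hydrogen) in a conductor-like polarizable continuum model of acetonitrile. The Grimme count with that same change comes to a barrier of 28.8 kcal/mol in free energy (low modes after Grimme, 1 M) above the separated molecules at ωB97M-V/def2-TZVP//B3LYP-D3(BJ)/ma-def2-SVP (with p functions on hydrogen) in a conductor-like polarizable continuum model of acetonitrile.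

Now the starting point. The calculation also has a barrier of 22.3 kcal/mol in electronic energy above the complex of the two partners at ωB97M-V/def2-TZVP//B3LYP-D3(BJ)/ma-def2-SVP (with p functions on hydrogen) in a conductor-like polarizable continuum model of acetonitrile. For the Grimme free energy, the same start gives a barrier of 22.9 kcal/mol in free energy (low modes after Grimme, 1 atm) above the complex of the two partners at ωB97M-V/def2-TZVP//B3LYP-D3(BJ)/ma-def2-SVP (with p functions on hydrogen) in a conductor-like polarizable continuum model of acetonitrile. Counted from the complex of the two partners the barrier in electronic energy at B3LYP-D3(BJ)/ma-def2-SVP (with p functions on hydrogen) in a conductor-like polarizable continuum model of acetonitrile is 4.9 kcal/mol higher than counted from the separated molecules. One caution: in a basis of this size each partner borrows the other's basis functions once the two are close, which lowers the complex and the transition state by a few kcal/mol against the separated molecules (basis-set superposition).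

Where does the step lead? The path ends with a reaction energy in electronic energy between the minima at the two ends of the path at ωB97M-V/def2-TZVP//B3LYP-D3(BJ)/ma-def2-SVP (with p functions on hydrogen) in a conductor-like polarizable continuum model of acetonitrile that comes to -9.8 kcal/mol. Those ends also show a reaction energy in electronic energy between the minima at the two ends of the path at B3LYP-D3(BJ)/ma-def2-SVP (with p functions on hydrogen) in a conductor-like polarizable continuum model of acetonitrile that comes to -9.7 kcal/mol. The two sides have a reaction energy in electronic energy between the separate, relaxed molecules of the two sides at ωB97M-V/def2-TZVP//B3LYP-D3(BJ)/ma-def2-SVP (with p functions on hydrogen) in a conductor-like polarizable continuum model of acetonitrile that comes to -8.3 kcal/mol. The blind forecast of -4.0 kcal/mol for the reaction energy in electronic energy between the separate, relaxed molecules of the two sides at ωB97M-V/def2-TZVP//B3LYP-D3(BJ)/ma-def2-SVP (with p functions on hydrogen) in a conductor-like polarizable continuum model of acetonitrile was 4.3 kcal/mol too high.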